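I start with what is drawn. The reactant is `c1ccc(/[CH:4]=[CH:9]/[CH2:2][O:1][CH:3]=[CH2:8])nc1`. A pyridine ring hangs on C4, joined through the carbon next to the ring nitrogen. C4 is doubly bonded to C9. C9 carries the methylene C2. C2 is bonded to the ether oxygen O1. O1 is bonded to C3, and C3 is doubly bonded to the terminal methylene C8. Six atoms in a chain, then: C4, C9, C2, O1, C3, C8.

Now the product, `c1ccc([C@H:4]([CH2:8][CH:3]=[O:1])[CH:9]=[CH2:2])nc1`. C4 is here a stereocentre that still holds the pyridine ring. I go bond by bond. C8-C4 forms. O1-C2 breaks. C3-O1 rises to a double bond, which gives the aldehyde. C2-C9 rises to a double bond, which gives the terminal vinyl group. C8-C3 drops to a single bond. C9-C4 drops to a single bond. One bond forms, one breaks, four change order, all in the same step.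

At the saddle point the reacting atoms form a ring of six atoms, and its shape is a boat. The geometries of the saddle point and of the minima on both sides were optimised at B3LYP-D3(BJ)/def2-SVP.

How high is the barrier? What does the step give back? And how does each number differ when another level is put on the same structures?

I fix the convention before any energy: barriers are counted from the reactant at its lowest located minimum; unless something else is named they are given in electronic energy, in the gas phase, at B3LYP-D3(BJ)/def2-SVP.

The optimisation's own level yields a barrier of 33.0 kcal/mol in electronic energy above the reactant at its lowest located minimum at B3LYP-D3(BJ)/def2-SVP in the gas phase. For the whole step it has a reaction energy in electronic energy between the separate, relaxed molecules of the two sides at B3LYP-D3(BJ)/def2-SVP in the gas phase that comes to -10.2 kcal/mol.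

I take the levels that share the same functional name next. One of them returns a barrier of 34.9 kcal/mol in electronic energy above the reactant at its lowest located minimum at B3LYP/6-31G(d)//B3LYP-D3(BJ)/def2-SVP in the gas phase. As for the shift, going from B3LYP-D3(BJ)/def2-SVP to B3LYP/6-31G(d)//B3LYP-D3(BJ)/def2-SVP, in electronic energy in the gas phase, raises the barrier, counted from the reactant at its lowest located minimum, by 1.8 kcal/mol. Then the triple-zeta basis, with a barrier of 30.5 kcal/mol in electronic energy above the reactant at its lowest located minimum at B3LYP-D3(BJ)/def2-TZVP//B3LYP-D3(BJ)/def2-SVP in the gas phase. Here going from B3LYP-D3(BJ)/def2-SVP to B3LYP-D3(BJ)/def2-TZVP//B3LYP-D3(BJ)/def2-SVP, in electronic energy in the gas phase, lowers the barrier, counted from the reactant at its lowest located minimum, by 2.5 kcal/mol.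

Now the next family of names. I get a barrier of 41.4 kcal/mol in electronic energy above the reactant at its lowest located minimum at M06-2X/6-31G(d)//B3LYP-D3(BJ)/def2-SVP in the gas phase. Against the starting level, going from B3LYP-D3(BJ)/def2-SVP to M06-2X/6-31G(d)//B3LYP-D3(BJ)/def2-SVP, in electronic energy in the gas phase, raises the barrier, counted from the reactant at its lowest located minimum, by 8.4 kcal/mol. With its other basis set, going from B3LYP-D3(BJ)/def2-SVP to M06-2X/def2-TZVP//B3LYP-D3(BJ)/def2-SVP, in electronic energy in the gas phase, raises the barrier, counted from the reactant at its lowest located minimum, by 8.0 kcal/mol.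

One name is left. For it, going from B3LYP-D3(BJ)/def2-SVP to ωB97X-D/6-311+G(d,p)//B3LYP-D3(BJ)/def2-SVP, in electronic energy in the gas phase, raises the barrier, counted from the reactant at its lowest located minimum, by 4.5 kcal/mol. The step itself comes out there with a reaction energy in electronic energy between the separate, relaxed molecules of the two sides at ωB97X-D/6-311+G(d,p)//B3LYP-D3(BJ)/def2-SVP in the gas phase that comes to -14.3 kcal/mol.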